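Which bonds break and which are new between the labelled atoms in `C[n:7]1[n:9][n:4][c:5](-c2ccccc2OC(F)(F)F)[n:8]1>>C[N-:7][N+:8]#[C:5]c1ccccc1OC(F)(F)F.[N:9]#[N:4]`?

As drawn, from left to right, this step is a loss of dinitrogen from a 2-substituted tetrazole to a nitrile imine.

Two bonds break: C5-N4 and N7-N9. The product side has no new connection between labelled atoms: each pair joined there is already a pair of neighbours in the reactant.

Now the reactant. It holds a five-membered ring of four nitrogens and one carbon. Round that ring the atoms run N7, N9, N4, C5, N8, and N8 is bonded back to N7. N7 carries a methyl group and stands between N9 and N8. C5 carries a benzene ring, and on the ring carbon next to the point of attachment sits a trifluoromethoxy group, joined through its oxygen. N9, N4 and N8 carry no substituent. The reactant has no formal charges.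

The product side has two molecules. One is dinitrogen, made of N9 and N4 alone, with N9-N4 drawn as a triple bond. The other is an open chain: the methyl group on N7, then N8, then C5 with its substituted benzene ring. In this chain C5-N8 is drawn as a triple bond, N8 carries a positive formal charge and N7 a negative one, and the two charges cancel over the molecule.

Reaction energies are differences between the separate, relaxed molecules of the two sides; the geometries come from B3LYP-D3(BJ)/def2-SVP and stay the same at both levels; the comparison is of electronic energies in the gas phase.

This step's reaction energy is 23.1 kcal/mol at M06-2X/def2-TZVP and 26.3 kcal/mol at ωB97M-V/def2-TZVP: the reaction energy shifts by +3.2 kcal/mol.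

In this class, with 274 steps counted, the same change of level shifts the reaction energy by +3.6 kcal/mol in the median, by +3.0 kcal/mol to +5.4 kcal/mol in eight of ten; among those counted, this step lies inside that span.

On a further step of the class, the class's rule gives its reaction energy at ωB97M-V/def2-TZVP as the one at M06-2X/def2-TZVP plus 3.6 kcal/mol; the margin is 1.8 kcal/mol (how far the span above reaches from its median); what the margin covers is the shift's spread among the counted steps, not the error of either level.

On this step: 23.1 kcal/mol plus 3.6 kcal/mol gives 26.7 kcal/mol; the calculation at ωB97M-V/def2-TZVP has 26.3 kcal/mol; the difference, 0.4 kcal/mol, is inside the margin.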